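The bonds to be made and broken are named by the labels of `[N-:6]=[N+:5]=[O:3].COC(OC)/[CH:1]=[CH:2]\C>>COC(OC)[C@H:1]1[O:3][N:5]=[N:6][C@H:2]1C`. The step drawn here, read from left to right, is a 1,3-dipolar cycloaddition of nitrous oxide to an alkene. Two bonds form, O3-C1 and N6-C2, and the drawing breaks none outright. In `[N-:6]=[N+:5]=[O:3]` the atoms stand in an open chain, N6, N5, O3, with the formal negative charge on N6 and the formal positive charge on N5, and N5 joined to each end by a double bond. In `COC(OC)/[CH:1]=[CH:2]\C` the double bond runs between C1 and C2, each of which carries one hydrogen. C1 bears a carbon with two methoxy groups and one hydrogen, C2 bears a methyl group, and these two substituents stand cis across the double bond. C1-C2 drops to a single bond, and O3-N5 drops to a single bond. The product `COC(OC)[C@H:1]1[O:3][N:5]=[N:6][C@H:2]1C` is a ring that runs O3, N5, N6, C2, C1 and carries no formal charge. C1 and C2 are both drawn as stereocentres, each with one hydrogen. As its zero a barrier has the separated molecules; the geometries are those optimised in the gas phase, and a solvent model enters by single-point energies on them; every barrier here is an electronic energy at B3LYP-D3(BJ)/def2-SVP. This step has a barrier of 23.2 kcal/mol in a conductor-like polarizable continuum model of acetonitrile and one of 21.8 kcal/mol in the SMD (solvation model based on density) continuum model of acetonitrile, a shift of -1.4 kcal/mol with the change of model. With 284 steps of this class counted, the median shift of the barrier is -1.5 kcal/mol; eight of ten lie between -1.9 kcal/mol and -1.2 kcal/mol; this step belongs to those counted and lies within that span. When a further step of the class is taken up, its barrier in the conductor-like model of acetonitrile less 1.5 kcal/mol stands for the one in the SMD model of acetonitrile, plus or minus 0.4 kcal/mol, the span's greatest distance from the median; the margin speaks of the shift alone and leaves open whether either model is right. Worked through for this step, 23.2 kcal/mol less 1.5 kcal/mol equals 21.7 kcal/mol, beside 21.8 kcal/mol computed in the SMD model of acetonitrile, and that leaves 0.1 kcal/mol, inside the margin; the barrier in the conductor-like model of acetonitrile, left as it is, lies 1.4 kcal/mol from the value computed in the SMD model of acetonitrile.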